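Two bonds have to be made in `[CH:6]#[N+:2][S-:4].COC[C:1]1=[CH:9]CCC1>>COC[C@:1]12CCC[C@H:9]1[CH:6]=[N:2][S:4]2`: C6-C9 and S4-C1. C9-C1 drops to a single bond, and C6-N2 is drawn triple on the left and double on the right. The step drawn here, read from left to right, is a 1,3-dipolar cycloaddition of a nitrile sulfide to an alkene.

Start with what the drawing gives. On the left stands `[CH:6]#[N+:2][S-:4]`, a chain of three atoms, C6, N2 and S4, with the plus charge on N2, the minus charge on S4 and one hydrogen on C6. Its partner is `COC[C:1]1=[CH:9]CCC1`, a five-membered carbon ring. The methoxymethyl group stands on C1, and C9 carries one hydrogen, so the two ends of the double bond are different. C6 has to go to C9, and S4 has to go to C1.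

On the right stands `COC[C@:1]12CCC[C@H:9]1[CH:6]=[N:2][S:4]2`. Two five-membered rings share one edge there, one of them all carbon and the other holding the sulfur and the nitrogen. C1 and C9 are both drawn as stereocentres, and C1 now has four non-hydrogen neighbours.

Anyone planning this at the bench wants to know what the step costs and what the atoms look like at the top of the climb. A word on the numbers comes first: what follows is electronic energy at B3LYP-D3(BJ)/def2-SVP in the gas phase wherever nothing else is named, with each barrier counted from the complex of the two partners. The charges are IAO charges and the bond orders are of Wiberg's kind, in the IAO basis.

How high is the climb? In the calculation it comes out as a barrier of 9.2 kcal/mol in electronic energy above the complex of the two partners at B3LYP-D3(BJ)/def2-SVP in the gas phase. Beside it stands a barrier of 12.8 kcal/mol in electronic energy above the complex of the two partners at ωB97M-V/def2-TZVP//B3LYP-D3(BJ)/def2-SVP in the gas phase.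

Where does the transition state lie? The transition state lies at 24% of the stretch of the path in which the bonds change. And how far have the bonds come there? Judged by how far the bond changes have come at the transition state, 24% on average (under 40% early, over 60% late), the transition state is early; the per cent of the stretch says where it lies on the way, which is another measure. The path runs in one stage.

The atoms to watch are C6, C9, S4 and C1: at 24% of the stretch of the path in which the bonds change the electronic energy at B3LYP-D3(BJ)/def2-SVP in the gas phase is 9.2 kcal/mol above the complex of the two partners, with C6-C9 at 2.23 Å (bond order 0.27), S4-C1 at 2.93 Å (0.19).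

Take C6, C9, S4 and C1 once more: at 51% of that stretch the energy is -3.1 kcal/mol, with C6-C9 at 1.76 Å (bond order 0.76), S4-C1 at 2.74 Å (0.52).

The point at 51% of that stretch is not the path's end: its energy stands 38.4 kcal/mol above the minimum at the product end of the path. The step as a whole has a reaction energy of -41.5 kcal/mol in electronic energy between the minima at the two ends of the path at B3LYP-D3(BJ)/def2-SVP in the gas phase. This step's reaction energy is better taken from ωB97M-V/def2-TZVP, which on the same geometries gives -49.2 kcal/mol.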